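The reactant `O=[CH:2][c:4]1[n:1]c(O)c[nH]1` is a five-membered ring that holds two nitrogen atoms. The ring carbon C4 stands between them and carries a formyl group, whose carbonyl carbon is C2. One neighbour of C4 is N1, a ring nitrogen that bears no hydrogen; the other neighbour is a nitrogen with a hydrogen on it. Beyond N1 comes a ring carbon with a hydroxy group. In the product `O=[CH:2][n:1]1[c-:4][nH+]cc1O` the formyl group stands on N1, C4 is drawn with a formal negative charge, and the nitrogen that carries the hydrogen is drawn with a formal positive charge. Two bonds change: C2-N1 forms and C4-C2 breaks. The atoms C2, C4 and N1 are the reacting atoms, and at the transition state they make up a ring of three atoms. The hydroxy group and the hydrogen on nitrogen keep their places.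

From the structures one would expect the formyl carbon to slide along the ring edge while it is partly bound to both ring atoms. The forecaster reasoned that no intermediate lies on the way, so the path should run in one stage through one transition state. The forecaster judged the charge-separated product to be costly in energy, and it reasoned that the transition state should therefore lie late. The forecaster expected the barrier to stand somewhat above the energy of that product. The forecaster pictured the lone pair of N1 attacking the carbonyl carbon, so the new bond to nitrogen should develop before the bond to carbon gives way.

Two conventions come before the numbers. For the energies, barriers are counted from the minimum at the reactant end of the path; unless something else is named they are given in electronic energy, in the gas phase, at B3LYP-D3(BJ)/def2-SVP. For the bonding, the bond orders are of Wiberg's kind, in the IAO basis.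

The path is followed from the reactant end, with attention on how C2 stands between its two ring partners. In the calculation, 25% into the stretch of the path in which the bonds change, the electronic energy at B3LYP-D3(BJ)/def2-SVP in the gas phase stands at 40.1 kcal/mol above the minimum at the reactant end of the path; C2-N1 is 2.12 Å long (bond order 0.10), C4-C2 is 1.52 Å long (0.95). The next thing to look at is the same pair of contacts on the product side of the summit, where 76% into that stretch the energy stands at 51.6 kcal/mol; C2-N1 is 1.45 Å long (bond order 0.94), C4-C2 is 2.19 Å long (0.11).

Between these two points lies the summit itself. The optimised saddle point corresponds to a 65.0 kcal/mol barrier in electronic energy above the minimum at the reactant end of the path at B3LYP-D3(BJ)/def2-SVP in the gas phase. A single-point energy on the same geometry gives a 62.7 kcal/mol barrier in electronic energy above the minimum at the reactant end of the path at ωB97M-V/def2-TZVP//B3LYP-D3(BJ)/def2-SVP in the gas phase. As to the height, the blind forecast of 55.0 kcal/mol for the barrier in electronic energy above the minimum at the reactant end of the path at B3LYP-D3(BJ)/def2-SVP in the gas phase lies 10.0 kcal/mol under the calculated value.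

What remains is the shape of the path, the place of its summit and the sequence of the two bond changes. The blind forecast that the path would run in one stage holds: the path has a single stage. Concerning the place of the summit: the forecast that the transition state would be late does not hold: judged by how far the bond changes have come, the transition state is central. Turning to the sequence, the forecast that C2-N1 would change before C4-C2 along the path does not hold: along the path C2-N1 and C4-C2 change together.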